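On seeing the structures, the forecaster thought of a shift of the cyano group from carbon to oxygen inside one molecule. The drawing says that much to anyone: `C[C:2](=[O:1])[CH2:8][C:6]#N` goes over into `C[C:2]([O:1][C:6]#N)=[CH2:8]`. C8-C6 breaks and O1-C6 forms. C2-O1 drops to a single bond, and C2-C8 rises to a double bond. The reacting atoms O1, C2, C8 and C6 close a ring of four atoms at the saddle point.

What did the forecaster build on this? The forecaster reasoned that the cyano carbon would keep only weak, stretched contacts to both O1 and C8 while it passed from one to the other. It reasoned that the cyano group could leave readily and take up charge, so that charge separation would ease the climb compared with the shift of a plain alkyl group. The forecaster concluded that the rearrangement would still be demanding. The forecaster judged that giving up the carbonyl group and the carbon-cyano bond would cost energy overall. The forecaster inferred that the transition state should therefore lie on the product side, and that the forming bond should be the shorter of the two there.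

A sceptic asks for each item in turn, and geometry comes before energy. How long is the breaking bond before anything has happened? The optimised starting structure has C8-C6 measuring 1.46 Å at the reactant end of the path. How long is it at the top of the path? There the calculation finds C8-C6 measuring 1.87 Å at the transition state. On this distance, the forecast of 2.05 Å for C8-C6 came out 0.18 Å too long.

What of the new bond to oxygen? The saddle point shows O1-C6 measuring 1.49 Å. The forecast of 1.85 Å for O1-C6 came out 0.36 Å too long. For reference, the finished bond appears as O1-C6 measuring 1.29 Å at the product end of the path.

Is this stationary point a true saddle point, and what moves in it? It carries a single imaginary frequency of 843i cm-1. Within that mode, C8-C6 makes up 60% of the stretching of the two forming and breaking bonds in the imaginary mode, and O1-C6 makes up 40% of the stretching of the two forming and breaking bonds in the imaginary mode.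

Lengths alone do not tell how much bonding is present, and a convention has to be fixed for that: charges are IAO charges and bond orders are Wiberg bond orders in the IAO basis, at B3LYP-D3(BJ)/def2-SVP. The two bonds at C6 appear as O1-C6 with a bond order of 0.78 at the transition state and C8-C6 with a bond order of 0.53. The two bonds of the backbone appear as C2-C8 with a bond order of 1.30 and C2-O1 with a bond order of 1.32. How much of the way is that? By this count O1-C6 has covered 67% of the way to its product bond order, while C8-C6 has covered 50% of the way to its product bond order. Averaged, the two forming and breaking bonds have made 59% of their change in bond order on average. The calculation also assigns a synchronicity of 0.86 at the transition state, and along the path the bonds change in one stage. As to where on the path the saddle point lies, the blind forecast that the transition state would be late does not hold: the transition state is central.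

Where does the charge sit? C6 goes from a charge of 0.14 e on C6 at the reactant end of the path to a charge of 0.21 e on C6 at the transition state. C8 goes from a charge of -0.33 e on C8 at the reactant end of the path to a charge of -0.42 e on C8 at the transition state. O1 goes from a charge of -0.37 e on O1 at the reactant end of the path to a charge of -0.25 e on O1 at the transition state.

Energies remain, and they need their own convention: barriers are counted from the minimum at the reactant end of the path; unless something else is named they are given in electronic energy, in the gas phase, at M06-2X/def2-TZVP//B3LYP-D3(BJ)/def2-SVP. What separates the two ends of the path? The computed answer is a 23.6 kcal/mol reaction energy in electronic energy between the minima at the two ends of the path at M06-2X/def2-TZVP//B3LYP-D3(BJ)/def2-SVP in the gas phase. How high is the climb, and does it depend on the functional? One check yields a barrier in electronic energy above the minimum at the reactant end of the path at B3LYP-D3(BJ)/def2-SVP in the gas phase that comes to 84.0 kcal/mol. A second yields a barrier in electronic energy above the minimum at the reactant end of the path at ωB97M-V/def2-TZVP//B3LYP-D3(BJ)/def2-SVP in the gas phase that comes to 85.2 kcal/mol. The reference value is a barrier in electronic energy above the minimum at the reactant end of the path at M06-2X/def2-TZVP//B3LYP-D3(BJ)/def2-SVP in the gas phase that comes to 85.9 kcal/mol. Against that value, the blind forecast of 44.0 kcal/mol for the barrier in electronic energy above the minimum at the reactant end of the path at M06-2X/def2-TZVP//B3LYP-D3(BJ)/def2-SVP in the gas phase came out 41.9 kcal/mol too low.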